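Let us put the step on the board and read it slowly, left to right: `Fc1ccc([N:1]=[N+:8]=[N-:4])cc1.CS[C:7]#[CH:5]>>CS[c:7]1[n:4][n:8][n:1](-c2ccc(F)cc2)[cH:5]1`. The forecaster thought that the methylthio group on C7 should matter to everything here. The step drawn here, read from left to right, is a 1,3-dipolar cycloaddition of an azide to an alkyne. Partner A is `[N-:4]=[N+:8]=[N:1]c1ccc(F)cc1`, which bears N1, N4 and N8, and partner B is `[CH:5]#[C:7]SC`, which bears C5 and C7. Now we read the drawing atom by atom. N1 carries the fluorinated aryl ring, N8 is the central nitrogen of the chain, and N4 is its free end. C5 carries the hydrogen, and C7 carries the sulfur. Two bonds form, N1-C5 and N4-C7. The product is drawn with a five-membered ring.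

Let us follow that first thought. It reasoned that sulfur should donate through its lone pairs into the triple bond of partner B. That donation would raise the occupied orbital of partner B and make C5 the more nucleophilic end. The forecaster argued that the methylthio group should also hinder approach at C7 somewhat. Both effects should favour the bond to the bare terminal carbon, so N1-C5 was expected to run further along at the transition state. The forecaster expected N4-C7 to lag and to be the longer of the two forming bonds. It guessed a definite length for each of the two. On the energy, the forecaster reasoned that the climb should be counted from the separated molecules, with the price of bringing them together included. It reasoned that partner B with its heteroatom and a simple aryl azide like partner A should sit near the middle of the range for uncatalysed additions. The forecaster expected a central transition state, since the forming bonds should still be incomplete while both partners should already be bent.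

Now we turn to the calculation and take the geometry. The saddle point carries a single imaginary frequency of 398i cm-1, and the path has a single stage. We begin at the terminal carbon, where the optimised structure has an N1-C5 distance of 2.15 Å at the transition state. The forecast of 2.15 Å for N1-C5 was exactly right, which counts as a hit. Over at the sulfur-bearing carbon, we find an N4-C7 distance of 2.23 Å. The forecast of 2.32 Å for N4-C7 was 0.09 Å too long, which counts as a hit. For scale, the path closes on an N1-C5 distance of 1.37 Å at the product end of the path and an N4-C7 distance of 1.37 Å.

Lengths give us part of the story, and we want the electrons on the board as well. The charges are IAO charges and the bond orders are of Wiberg's kind, in the IAO basis, at B3LYP-D3(BJ)/def2-SVP. In these terms the forming bonds stand with N1-C5 with a bond order of 0.29 at the transition state and N4-C7 with a bond order of 0.28. Inside the two partners, the calculation shows N8-N4 with a bond order of 2.15 and C5-C7 with a bond order of 2.44. As for progress, N1-C5 has made 24% of its change in bond order, and N4-C7 has made 21% of its change in bond order. On average the two forming bonds stand at 23% of their change in bond order. The blind forecast that the transition state would be central does not hold: this is an early transition state.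

Now we come to what the climb costs. Here the level is M06-2X/def2-TZVP//B3LYP-D3(BJ)/def2-SVP in the gas phase, energies are told in free energy (low modes after Grimme, 1 M) and a barrier is measured from the separated molecules, save where something else is named. Across the whole step, the calculation gives a reaction energy of -51.1 kcal/mol between the separate, relaxed molecules of the two sides, in free energy (low modes after Grimme, 1 M) at M06-2X/def2-TZVP//B3LYP-D3(BJ)/def2-SVP in the gas phase. Next we divide the climb between the two partners. The 17.5 kcal/mol of electronic energy to distort partner A, the 7.8 kcal/mol of electronic energy to distort partner B and the electronic interaction energy of -12.0 kcal/mol between them add up to the barrier of 13.3 kcal/mol in electronic energy above the separated molecules at B3LYP-D3(BJ)/def2-SVP in the gas phase. The electronic distortion energy of partner A at B3LYP-D3(BJ)/def2-SVP in the gas phase, 17.5 kcal/mol, is larger than that of partner B, 7.8 kcal/mol. Our final line on the board is a barrier that comes to 33.1 kcal/mol above the separated molecules, in free energy (low modes after Grimme, 1 M) at M06-2X/def2-TZVP//B3LYP-D3(BJ)/def2-SVP in the gas phase. The blind forecast of 26.0 kcal/mol for the barrier in free energy (low modes after Grimme, 1 M) above the separated molecules at M06-2X/def2-TZVP//B3LYP-D3(BJ)/def2-SVP in the gas phase was 7.1 kcal/mol too low.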